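`c1cc([C:6]([C:7]2=[C:1]([CH3:8])CCC2)=[O:3])co1`

On the drawing, the methyl carbon C8 sits on the alkene carbon C1 of a cyclopentene, and the other alkene carbon, C7, bears the carbonyl carbon C6 with its oxygen O3: `c1cc([C:6]([C:7]2=[C:1]([CH3:8])CCC2)=[O:3])co1>>c1cc(/[C:6](=[C:7]2\CCC[C:1]2=[CH2:8])[OH:3])co1`. As drawn, from left to right, this step is a [1,5] sigmatropic shift of hydrogen from a methyl group, cis to the carbonyl group, to the oxygen of an enone or enal, giving a dienol. The remaining substituent on C6 is a furan ring, joined through the carbon next but one to its oxygen, and the other three members of the cyclopentene ring are methylene groups. The migrating hydrogen H8 is one of the three hydrogens on C8, and O3 bears no hydrogen in the reactant. The C8-H8 bond breaks and the H8-O3 bond forms. C6-O3 drops to a single bond, and C7-C6 rises to a double bond. C1-C7 drops to a single bond, and C8-C1 rises to a double bond. The product has two new carbon-carbon double bonds, both outside the five-membered ring: C8 is a methylene end on C1, and C7 is joined to C6, which bears a hydroxyl group and the furan ring. Both barriers are electronic energies in the gas phase, counted from the reactant at its lowest located minimum, on geometries from B3LYP-D3(BJ)/def2-SVP. Between B3LYP/def2-SVP and B3LYP-D3(BJ)/def2-SVP this step's barrier moves by -0.3 kcal/mol: from 29.2 kcal/mol to 28.9 kcal/mol. In its class the 225 steps computed alike have a median move of -0.3 kcal/mol; between -0.6 kcal/mol and +0.2 kcal/mol fall eight of ten moves: this step lies inside that span. The class's median move is small, -0.3 kcal/mol, so it is the allowance that counts; for a next step computed alike expect the barrier at B3LYP-D3(BJ)/def2-SVP within 0.5 kcal/mol of its barrier at B3LYP/def2-SVP plus the class's median: for eight of ten or more of the counted steps the allowance was enough. Left as they are, this step's two barriers are 0.3 kcal/mol apart; the sum comes to 28.9 kcal/mol with the median, 0.0 kcal/mol away: within the allowance. This step belongs to the 225 steps counted.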